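Student: What becomes of each reacting atom when these two molecules meet: `COC(=O)[C:9]#[N+:2][N-:1]C.C[CH:4]=[O:7]>>COC(=O)[C:9]1=[N:2][N:1](C)[C@H:4](C)[O:7]1`?

Tutor: Start with what sits on the reacting atoms. In `COC(=O)[C:9]#[N+:2][N-:1]C`, the open chain runs C9, N2, N1: C9 carries a methyl ester group, N1 carries a methyl group, and the formal charges stand plus on N2 and minus on N1. In `C[CH:4]=[O:7]`, which is acetaldehyde, C4 carries a methyl group and a hydrogen, and O7 is its carbonyl oxygen. The step drawn here, read from left to right, is a 1,3-dipolar cycloaddition of a nitrile imine to a carbonyl group. The product, `COC(=O)[C:9]1=[N:2][N:1](C)[C@H:4](C)[O:7]1`, is a single molecule with a ring of five atoms, and it carries no formal charges. Two bonds form: C9-O7 and N1-C4 are new on the product side, and no bond between the labelled atoms is gone. The C9-N2 bond is drawn triple on the left and double on the right. O7-C4 drops to a single bond. C9 now stands in the ring with the ester group on it, bonded to O7 and N2. C4 has become a stereocentre with four different substituents, namely O7, N1, a methyl group and a hydrogen, and the drawing gives it one configuration. N1 is now bonded to three atoms: its methyl carbon, N2 and C4.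

The comparison is of electronic energies in the gas phase; the two levels differ in how the energy is computed, not in the structures: the geometries are those of B3LYP-D3(BJ)/def2-SVP; each reaction energy is taken between the separate, relaxed molecules of the two sides. The reaction energy of this step is -51.7 kcal/mol at B3LYP-D3(BJ)/def2-SVP, -45.1 kcal/mol at B3LYP-D3(BJ)/def2-TZVP: a shift of +6.6 kcal/mol. Among the 67 steps counted for this class, the median shift is +6.4 kcal/mol and eight of ten fall between +5.2 kcal/mol and +7.9 kcal/mol; among those counted, this step lies inside that span. For a further step of this class, add 6.4 kcal/mol to the value at B3LYP-D3(BJ)/def2-SVP, and the result estimates that step's reaction energy at B3LYP-D3(BJ)/def2-TZVP, give or take 1.5 kcal/mol (how far that span reaches from its median); what the margin covers is the shift's spread among the counted steps, not the error of either level. On this step: -51.7 kcal/mol plus 6.4 kcal/mol gives -45.3 kcal/mol, where B3LYP-D3(BJ)/def2-TZVP gives -45.1 kcal/mol; the difference, 0.2 kcal/mol, is inside the margin. This step's reaction energy is better taken from ωB97M-V/def2-TZVP, which on the same geometries gives -57.1 kcal/mol.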